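Take `Cl[C:6]#[N+:7][O-:9].CCS(=O)(=O)[C:5]#[N:1]>>CCS(=O)(=O)[c:5]1[o:9][n:7][c:6](Cl)[n:1]1`: which bonds have to be made and which have to be given up? You have to make C6-N1 and O9-C5, and C6-N7 and N1-C5 have to give up their triple-bond character. As drawn, from left to right, this step is a 1,3-dipolar cycloaddition of a nitrile oxide to a nitrile. What do you have in each flask-mate, then? The nitrile oxide `[O-:9][N+:7]#[C:6]Cl` is a three-atom chain: C6 bears a chlorine atom and is triple-bonded to N7, which carries the formal positive charge, and N7 is bonded to O9, which carries the formal negative charge. The nitrile `CCS(=O)(=O)[C:5]#[N:1]` has its triple bond between C5 and N1, and C5 bears the sulfur of an ethylsulfonyl group. Which end meets which? C6 meets N1, and O9 meets C5. What is new in the product `CCS(=O)(=O)[c:5]1[n:1][c:6](Cl)[n:7][o:9]1`? It has a five-membered ring, closed by those two new bonds. C5 now bears O9, N1 and the sulfonyl group, C6 bears N1, N7 and chlorine, and neither N7 nor O9 carries a formal charge.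
Geometries from B3LYP-D3(BJ)/def2-SVP; on them electronic energies in the gas phase, barriers from the separated molecules. Between B3LYP/def2-SVP and B3LYP-D3(BJ)/def2-SVP this step's barrier moves by -5.5 kcal/mol: from 7.9 kcal/mol to 2.4 kcal/mol. The 66 steps of its class computed alike show -4.9 kcal/mol in the median for that change, eight of ten between -5.7 kcal/mol and -4.2 kcal/mol: this step lies inside that span. For a next step of this class computed alike, add the class's median to its barrier at B3LYP/def2-SVP and allow 0.8 kcal/mol either way for the barrier at B3LYP-D3(BJ)/def2-SVP: the sum lay that near in eight of ten or more of the steps counted. If nothing is added, this step's barrier at B3LYP/def2-SVP is 5.5 kcal/mol off the one at B3LYP-D3(BJ)/def2-SVP; the sum with the median, 3.0 kcal/mol, is 0.6 kcal/mol off, within the allowance. This step is one of the 66 steps counted.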